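Start with what the drawing of `C=[CH:7][N:9](O)[O:3][CH3:5]` shows. Nitrogen N9 carries three groups: a vinyl group attached through C7, a hydroxyl group, and the oxygen O3. O3 in turn bears the methyl carbon C5, and H5 is a hydrogen of that methyl group. C7 is thus a doubly bonded carbon that sits directly on nitrogen, while C5 is a saturated carbon that sits on oxygen.

Which bonds must change? C5-H5 breaks, C7-H5 forms, and N9-C7 breaks. The vinyl group leaves with the hydrogen as `C=C`. What remains is `O/[N:9]=[O+:3]/[CH2-:5]`, drawn with a negative formal charge on C5, a positive one on O3 and a double bond between N9 and O3.

What would one expect from these structures alone? The forecaster reasoned that the hydrogen leaves a saturated carbon of poor acidity and arrives at a carbon of a double bond that its substituent does not polarise strongly. To the forecaster neither end of the transfer was prepared, and it reasoned that the cyclic array of reacting atoms was tighter than such transfers like. The charge-separated fragment was mistakenly thought to have no stabilisation for its carbanion, which in fact sits next to the positive O3 and is conjugated with the N9-O3 double bond; on that mistaken premise the barrier was expected to be large and the transition state was expected to be late. The forecaster argued that the hydrogen must move away from C5 before it can bond to C7, so the change of C5-H5 should come before that of C7-H5. No species between hydrogen transfer and loss of the bond to nitrogen was thought to have any stability, so the path should run in one stage.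

Two conventions are needed for what follows. For the energies, the level is B3LYP-D3(BJ)/def2-SVP in the gas phase and the energies are given in electronic energy, unless something else is named; a barrier is counted from the minimum at the reactant end of the path. For the bonds, the bond orders are of Wiberg's kind, in the IAO basis and the charges are IAO charges.

Where do the atoms stand on the way up? The things to look at are the distance from H5 to each of its two carbons and the length of the bond from C7 to nitrogen. In the calculation, at 27% of the stretch of the path in which the bonds change the electronic energy at B3LYP-D3(BJ)/def2-SVP in the gas phase is 48.4 kcal/mol above the minimum at the reactant end of the path, with C7-H5 at 1.80 Å (bond order 0.10), C5-H5 at 1.12 Å (0.85), N9-C7 at 1.90 Å (0.76).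

How high does the path go? At its top the calculation finds a barrier in electronic energy above the minimum at the reactant end of the path at B3LYP-D3(BJ)/def2-SVP in the gas phase that comes to 70.4 kcal/mol. A single-point energy on the same geometry yields a barrier in electronic energy above the minimum at the reactant end of the path at ωB97M-V/def2-TZVP//B3LYP-D3(BJ)/def2-SVP in the gas phase that comes to 80.5 kcal/mol. Against the first of these, the blind forecast of 48.0 kcal/mol for the barrier in electronic energy above the minimum at the reactant end of the path at B3LYP-D3(BJ)/def2-SVP in the gas phase came out 22.4 kcal/mol too low.

Where along the bond changes does that top lie? The transition state lies at 51% of the stretch of the path in which the bonds change. On its character, the blind forecast that the transition state would be late holds: judged by how far the bond changes have come, the transition state is late.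

Now the sequence of the two bonds to hydrogen. C5-H5 is half changed at 44% of the stretch of the path in which the bonds change, and C7-H5 is half changed at 44% of that stretch. The blind forecast that C5-H5 would change before C7-H5 along the path stays open: the calculation does not settle it.

Is there a pause anywhere between the two ends? The forecast that the path would run in one stage holds: the path runs in one stage.

What remains is the product end, where the question is how far ethylene has parted from the fragment that holds N9, O3 and C5. There, at 100% of the stretch of the path in which the bonds change the electronic energy at B3LYP-D3(BJ)/def2-SVP in the gas phase is 59.9 kcal/mol above the minimum at the reactant end of the path, with C7-H5 at 1.10 Å (bond order 0.92), C5-H5 at 2.14 Å (0.04), N9-C7 at 2.50 Å (0.07).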